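`CC(=O)[C:9](C)=[N+:6]=[N-:3].C[C:2]#[C:7]c1ccccn1`

Five atoms make up the ring in which the bonds change: C9, N6 and N3 of the diazo compound, C2 and C7 of the alkyne. Check that ring against the drawing: `CC(=O)[C:9](C)=[N+:6]=[N-:3].C[C:2]#[C:7]c1ccccn1>>CC(=O)[C@:9]1(C)[N:6]=[N:3][C:2](C)=[C:7]1c1ccccn1`.

As drawn, from left to right, this step is a 1,3-dipolar cycloaddition of a diazo compound to an alkyne.

Now count atom by atom. On the left, C9 carries a methyl group and a carbonyl group and is joined to N6 by a double bond; N6 is joined to N3, the terminal nitrogen, with a positive formal charge on N6 and a negative one on N3. In the alkyne, C2 carries a methyl group, C7 carries a pyridine ring, and C2 and C7 share a triple bond. On the right, C9 is bonded to C7 and N3 is bonded to C2, so a ring of C9, N6, N3, C2 and C7 closes. The new bonds are C9-C7 and N3-C2: two bonds form. C9-N6 drops to a single bond, and C7-C2, triple on the left, is drawn double on the right. The methyl and carbonyl groups stay on C9, the methyl group stays on C2, and the pyridine ring stays on C7.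

The drawing lists bonds and stops there. Every number from here on needs its terms. The level is B3LYP-D3(BJ)/def2-SVP in the gas phase, the energies are given in electronic energy and a barrier is counted from the complex of the two partners, unless something else is named. By bond order is meant the Wiberg bond order in the IAO basis, by charge the IAO charge.

How far apart do C9 and C7 stand, and N3 and C2? At 3% of the stretch of the path in which the bonds change, the electronic energy at B3LYP-D3(BJ)/def2-SVP in the gas phase is 14.9 kcal/mol above the complex of the two partners, with C9-C7 at 2.65 Å (bond order 0.05), N3-C2 at 2.49 Å (0.07).

Where on the path does the transition state lie? The transition state lies at 35% of the stretch of the path in which the bonds change.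

How high is that point? The computed profile has a barrier that comes to 23.1 kcal/mol in electronic energy above the complex of the two partners at B3LYP-D3(BJ)/def2-SVP in the gas phase. Beside it stands a barrier that comes to 24.5 kcal/mol in electronic energy above the complex of the two partners at ωB97M-V/def2-TZVP//B3LYP-D3(BJ)/def2-SVP in the gas phase.

Does that place count as early, and by what yardstick? Early or late is judged here by the bond orders: on average the two forming bonds have come 28% of their way at the transition state (early under 40%, late over 60%), which makes it early; the place on the way, in per cent of the stretch, is a second measure. Along the path the bonds change in one stage.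

What has become of C9-C7 and N3-C2 on the far side of the saddle point? At 75% of the stretch of the path in which the bonds change, the electronic energy at B3LYP-D3(BJ)/def2-SVP in the gas phase is 1.9 kcal/mol below the complex of the two partners, with C9-C7 at 1.86 Å (bond order 0.75), N3-C2 at 1.68 Å (0.86).

The path goes on beyond the point at 75% of that stretch: the energy there is still 36.7 kcal/mol above the minimum at the product end of the path. For the step as drawn, the calculation gives a reaction energy of -38.6 kcal/mol in electronic energy between the minima at the two ends of the path at B3LYP-D3(BJ)/def2-SVP in the gas phase.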